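In the reaction `[CH2:1]=[N+:9]=[N-:4].FC(F)(F)[C:3]#[N:8]>>FC(F)(F)[C:3]1=[N:8][N:4]=[N:9][CH2:1]1`, a trifluoromethyl group sits directly on the reacting carbon C3, which is triply bonded to the nitrogen N8; on the other partner, two hydrogens are the substituents of the reacting carbon C1. As drawn, from left to right, this step is a 1,3-dipolar cycloaddition of a diazo compound to a nitrile.

One molecule, `[CH2:1]=[N+:9]=[N-:4]`, is diazomethane: a chain of three heavy atoms, in which C1 is doubly bonded to N9 and N9 is doubly bonded to N4. N9 carries the formal positive charge and N4 the formal negative charge. The other molecule, `FC(F)(F)[C:3]#[N:8]`, is trifluoroacetonitrile. Its three fluorine atoms stand on the carbon attached to C3, and that carbon takes part in none of the bond changes.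

Two bonds form between the partners. C1 of the diazo compound joins C3 of the nitrile in the new bond C1-C3, and N4 joins N8 in the new bond N4-N8. Carbon thereby meets carbon and nitrogen meets nitrogen, with the two ends of the diazo chain attached to the two ends of the triple bond. C1-N9 drops to a single bond. C3-N8, a triple bond as drawn in the nitrile, is a double bond in the product. N9-N4 is drawn as a double bond on both sides of the arrow. At the saddle point the reacting atoms C1, C3, N8, N4 and N9 form a ring of five atoms.

In the product, `FC(F)(F)[C:3]1=[N:8][N:4]=[N:9][CH2:1]1`, N9 and N4 are neutral as drawn, and a ring is new: C1 is now a ring methylene carrying its two hydrogens, and C3 is a ring carbon carrying the trifluoromethyl group.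

Barriers from the separated molecules, in electronic energy, in the gas phase, on geometries optimised at B3LYP-D3(BJ)/def2-SVP. From B3LYP-D3(BJ)/def2-SVP to ωB97M-V/def2-TZVP this step's barrier goes from 7.3 kcal/mol to 10.4 kcal/mol: by +3.1 kcal/mol. In its class, 44 steps computed alike, the same change comes to +3.5 kcal/mol in the median and to between +2.9 kcal/mol and +6.3 kcal/mol in eight of ten: this step lies inside that span. The barrier at B3LYP-D3(BJ)/def2-SVP with the class's median added came within 2.8 kcal/mol of the barrier at ωB97M-V/def2-TZVP in eight of ten or more of these steps: allow for as much on a next step of the class. On this step itself 7.3 kcal/mol with the median added gives 10.8 kcal/mol, 0.4 kcal/mol from the 10.4 kcal/mol at ωB97M-V/def2-TZVP: within that allowance; taken as it is, the barrier at B3LYP-D3(BJ)/def2-SVP misses that at ωB97M-V/def2-TZVP by 3.1 kcal/mol; this step is itself among the 44 steps counted.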